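`O=[C:1]1[CH2:9][C:4](Cl)=[C:6](c2ccccc2)[CH2:5][O:7]1`

Chlorine sits on C4 and a phenyl group on C6, the two carbons of the ring double bond, and the methylene carbons C9 and C5 flank them. The reaction as drawn is `O=[C:1]1[CH2:9][C:4](Cl)=[C:6](c2ccccc2)[CH2:5][O:7]1>>O=[C:1]=[O:7].Cl[C:4](=[CH2:9])[C:6](c1ccccc1)=[CH2:5]`. The step drawn here, read from left to right, is a retro-hetero-Diels-Alder loss of carbon dioxide from a 3,6-dihydro-2-pyranone to a diene. The reactant `O=[C:1]1[CH2:9][C:4](Cl)=[C:6](c2ccccc2)[CH2:5][O:7]1` is a six-membered ring of five carbons and one oxygen. C1 is the carbonyl carbon of a cyclic ester, bonded to the ring oxygen O7 and to C9, and O7 is also bonded to C5. On the product side stand two molecules: carbon dioxide `O=[C:1]=[O:7]`, made up of C1, O7 and the carbonyl oxygen, and the open-chain diene `[CH2:9]=[C:4](Cl)[C:6](=[CH2:5])c1ccccc1`. Two bonds break, C9-C1 and C5-O7, and the ring opens at both places. No bond forms between atoms that were apart in the reactant. C9-C4 rises to a double bond, C6-C5 rises to a double bond, and O7-C1 rises to a double bond, while C4-C6 drops to a single bond. C9 and C5 end up as the two outer carbons of the diene. The geometries come from B3LYP-D3(BJ)/def2-SVP and stay the same at both levels; by reaction energy is meant the difference between the separate, relaxed molecules of the two sides; all energies are electronic energies in the gas phase. From B3LYP/def2-SVP to B3LYP-D3(BJ)/def2-SVP this step's reaction energy goes from -0.4 kcal/mol to 3.6 kcal/mol: a shift of +4.0 kcal/mol; so the reaction energy changes sign with the level. Over 492 counted steps of this class, shifts run from +3.6 kcal/mol to +5.9 kcal/mol in eight cases of ten, with a median of +4.3 kcal/mol; this step, one of those counted, lies inside that span. Given a further step of the class, add 4.3 kcal/mol to the value at B3LYP/def2-SVP, and the result estimates that step's reaction energy at B3LYP-D3(BJ)/def2-SVP; 1.6 kcal/mol is the margin (how far that span reaches from its median); what the margin covers is the shift's spread among the counted steps, not the error of either level. On this step: -0.4 kcal/mol plus 4.3 kcal/mol gives 3.9 kcal/mol; the calculation at B3LYP-D3(BJ)/def2-SVP has 3.6 kcal/mol; the two values lie 0.3 kcal/mol apart, inside the margin.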